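What do the drawn structures say before any energy is asked for? In `CS[CH:6]=[C:9]=O` the carbon C6 bears a methylthio group and one hydrogen, and it is doubly bonded to C9, which carries the oxygen in a second double bond. The other molecule, `C1[CH:8]=[CH:3]1`, is a three-membered ring whose double bond joins C8 and C3; a single methylene carbon bridges the two. The product `CS[C@@H:6]1[C:9](=O)[C@H:8]2C[C@@H:3]12` holds a four-membered ring fused to the three-membered one. Two new bonds are needed to get there: C6-C3 forms and C9-C8 forms. Along the way C6-C9 drops to a single bond, and C8-C3 drops to a single bond as well, while the carbonyl oxygen stays on C9 and the sulfur stays on C6.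

How high is the saddle point, and how does the answer depend on the level that is asked? A convention has to be fixed before anything is quoted: the level is B3LYP-D3(BJ)/def2-SVP in the gas phase and the energies are given in electronic energy, unless something else is named; a barrier is counted from the separated molecules. The saddle point and the minima on both sides were optimised there; every other level is a single point on those structures.

The sceptic asks about the shifts before the absolute values. What does leaving out the dispersion term and taking the Pople basis set do? Here, in electronic energy in the gas phase, the change from B3LYP-D3(BJ)/def2-SVP to B3LYP/6-31G(d)//B3LYP-D3(BJ)/def2-SVP raises the barrier, counted from the separated molecules, by 4.6 kcal/mol. What of the triple-zeta basis set with the name of the functional kept? In that case, in electronic energy in the gas phase, the change from B3LYP-D3(BJ)/def2-SVP to B3LYP-D3(BJ)/def2-TZVP//B3LYP-D3(BJ)/def2-SVP raises the barrier, counted from the separated molecules, by 2.2 kcal/mol. Next comes a different functional family, and in electronic energy in the gas phase, the change from B3LYP-D3(BJ)/def2-SVP to M06-2X/6-31G(d)//B3LYP-D3(BJ)/def2-SVP raises the barrier, counted from the separated molecules, by 3.8 kcal/mol. With the original basis set again, in electronic energy in the gas phase, the change from B3LYP-D3(BJ)/def2-SVP to PBE0-D3(BJ)/def2-SVP//B3LYP-D3(BJ)/def2-SVP lowers the barrier, counted from the separated molecules, by 1.6 kcal/mol. For the remaining level, in electronic energy in the gas phase, the change from B3LYP-D3(BJ)/def2-SVP to ωB97X-D/6-311+G(d,p)//B3LYP-D3(BJ)/def2-SVP raises the barrier, counted from the separated molecules, by 5.8 kcal/mol.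

Which barriers stand behind these shifts? The starting value is an 11.8 kcal/mol barrier in electronic energy above the separated molecules at B3LYP-D3(BJ)/def2-SVP in the gas phase. The single points then yield a 16.3 kcal/mol barrier in electronic energy above the separated molecules at B3LYP/6-31G(d)//B3LYP-D3(BJ)/def2-SVP in the gas phase. After it stands a 13.9 kcal/mol barrier in electronic energy above the separated molecules at B3LYP-D3(BJ)/def2-TZVP//B3LYP-D3(BJ)/def2-SVP in the gas phase. The fourth entry is a 15.5 kcal/mol barrier in electronic energy above the separated molecules at M06-2X/6-31G(d)//B3LYP-D3(BJ)/def2-SVP in the gas phase. The fifth is a 10.2 kcal/mol barrier in electronic energy above the separated molecules at PBE0-D3(BJ)/def2-SVP//B3LYP-D3(BJ)/def2-SVP in the gas phase. The series closes with a 17.6 kcal/mol barrier in electronic energy above the separated molecules at ωB97X-D/6-311+G(d,p)//B3LYP-D3(BJ)/def2-SVP in the gas phase.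

And what does the ring closure release at each level? The geometry's own level has a reaction energy of -53.4 kcal/mol in electronic energy between the separate, relaxed molecules of the two sides at B3LYP-D3(BJ)/def2-SVP in the gas phase. In the same order as above, the calculation finds a reaction energy of -49.4 kcal/mol in electronic energy between the separate, relaxed molecules of the two sides at B3LYP/6-31G(d)//B3LYP-D3(BJ)/def2-SVP in the gas phase. Then comes a reaction energy of -47.2 kcal/mol in electronic energy between the separate, relaxed molecules of the two sides at B3LYP-D3(BJ)/def2-TZVP//B3LYP-D3(BJ)/def2-SVP in the gas phase. It is succeeded by a reaction energy of -57.5 kcal/mol in electronic energy between the separate, relaxed molecules of the two sides at M06-2X/6-31G(d)//B3LYP-D3(BJ)/def2-SVP in the gas phase. The next single points return a reaction energy of -62.5 kcal/mol in electronic energy between the separate, relaxed molecules of the two sides at PBE0-D3(BJ)/def2-SVP//B3LYP-D3(BJ)/def2-SVP in the gas phase. The remaining entry is a reaction energy of -55.6 kcal/mol in electronic energy between the separate, relaxed molecules of the two sides at ωB97X-D/6-311+G(d,p)//B3LYP-D3(BJ)/def2-SVP in the gas phase.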